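`C[CH:3](C)[S:7][S@@:6](C1CCCC1)=[O:2]`

Note to self: one saddle point, several barriers. C3 carries two methyl groups, H3 and S7. S7 is bonded to S6, and S6 carries a cyclopentyl ring and O2, drawn doubly bonded to it. The reaction as drawn: `C[CH:3](C)[S:7][S@@:6](C1CCCC1)=[O:2]>>C[C:3](C)=[S:7].C1CCC([S:6][OH:2])C1`. So H3-O2 forms, H3-C3 breaks and S7-S6 breaks, while C3-S7 rises to a double bond and S6-O2 drops to a single bond. As drawn, from left to right, this step is a syn elimination of a thiosulfinate over five centres, giving a thiocarbonyl compound and a sulfenic acid. The reacting atoms H3, C3, S7, S6 and O2 form a ring of five atoms at the transition state.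

The forecaster reasoned that the alkyl groups on C3 should lower the barrier. The forecaster thought that the weak S7-S6 bond would be easily cleaved. The forecaster concluded that the hydrogen on a tertiary carbon and this weak bond should keep the barrier down. On the energy balance, the forecaster reasoned that breaking H3-C3 and S7-S6 would roughly offset a strong H3-O2 bond and a weak carbon-sulfur pi bond. The reaction was expected to be endothermic in electronic energy in the gas phase.

Before any height, the convention: unless something else is named, barriers are counted from the reactant at its lowest located minimum and given in electronic energy, in the gas phase, at ωB97M-V/def2-TZVP//B3LYP-D3(BJ)/def2-SVP. The climb to the saddle point comes out as a barrier of 30.0 kcal/mol in electronic energy above the reactant at its lowest located minimum at ωB97M-V/def2-TZVP//B3LYP-D3(BJ)/def2-SVP in the gas phase. The blind forecast of 27.0 kcal/mol for the barrier in electronic energy above the reactant at its lowest located minimum at ωB97M-V/def2-TZVP//B3LYP-D3(BJ)/def2-SVP in the gas phase proved 3.0 kcal/mol too low.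

Now the ladder of energy kinds, on this same saddle point. With zero-point energy included, the step has a barrier of 25.9 kcal/mol in electronic energy with zero-point energy above the reactant at its lowest located minimum at ωB97M-V/def2-TZVP//B3LYP-D3(BJ)/def2-SVP in the gas phase. Enthalpy gives a barrier of 25.9 kcal/mol in enthalpy above the reactant at its lowest located minimum at ωB97M-V/def2-TZVP//B3LYP-D3(BJ)/def2-SVP in the gas phase. The free energy of activation is the difference in free energy between the saddle point and the reactant, and it is the quantity that enters a rate constant. The calculation has a barrier of 25.8 kcal/mol in free energy (harmonic, 1 atm) above the reactant at its lowest located minimum at ωB97M-V/def2-TZVP//B3LYP-D3(BJ)/def2-SVP in the gas phase. Treating the low modes separately gives a barrier of 25.8 kcal/mol in free energy (low modes after Grimme, 1 atm) above the reactant at its lowest located minimum at ωB97M-V/def2-TZVP//B3LYP-D3(BJ)/def2-SVP in the gas phase. Changing the standard state gives a barrier of 25.8 kcal/mol in free energy (harmonic, 1 M) above the reactant at its lowest located minimum at ωB97M-V/def2-TZVP//B3LYP-D3(BJ)/def2-SVP in the gas phase and a barrier of 25.8 kcal/mol in free energy (low modes after Grimme, 1 M) above the reactant at its lowest located minimum at ωB97M-V/def2-TZVP//B3LYP-D3(BJ)/def2-SVP in the gas phase. The same move can be made on the geometry's own level: going from electronic energy to free energy (harmonic, 1 atm) at B3LYP-D3(BJ)/def2-SVP in the gas phase lowers the barrier, counted from the reactant at its lowest located minimum, by 4.2 kcal/mol.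

Next, keep the geometries and swap the functional and basis set. Level after level on the same structures (the saddle point and the minima on both sides, from B3LYP-D3(BJ)/def2-SVP), the barrier in electronic energy above the reactant at its lowest located minimum in the gas phase reads 18.7 kcal/mol at B3LYP-D3(BJ)/def2-SVP, 22.4 kcal/mol at M06-2X/6-311+G(d,p), 23.5 kcal/mol at ωB97X-D/6-311+G(d,p), 21.6 kcal/mol at ωB97X-D/def2-SVP and 30.0 kcal/mol at ωB97M-V/def2-TZVP. Set against the starting level, from B3LYP-D3(BJ)/def2-SVP to M06-2X/6-311+G(d,p)//B3LYP-D3(BJ)/def2-SVP the barrier, counted from the reactant at its lowest located minimum, rises by 3.7 kcal/mol; both barriers are in electronic energy in the gas phase. The second comparison: from B3LYP-D3(BJ)/def2-SVP to ωB97X-D/6-311+G(d,p)//B3LYP-D3(BJ)/def2-SVP the barrier, counted from the reactant at its lowest located minimum, rises by 4.8 kcal/mol; both barriers are in electronic energy in the gas phase. One comparison remains: from B3LYP-D3(BJ)/def2-SVP to ωB97X-D/def2-SVP//B3LYP-D3(BJ)/def2-SVP the barrier, counted from the reactant at its lowest located minimum, rises by 2.9 kcal/mol; both barriers are in electronic energy in the gas phase.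

Now where the step leads. The path closes with a reaction energy of 9.1 kcal/mol in electronic energy between the minima at the two ends of the path at ωB97M-V/def2-TZVP//B3LYP-D3(BJ)/def2-SVP in the gas phase. The geometry's level has a reaction energy of 1.0 kcal/mol in electronic energy between the minima at the two ends of the path at B3LYP-D3(BJ)/def2-SVP in the gas phase. The separated products come to a reaction energy of 18.0 kcal/mol in electronic energy between the separate, relaxed molecules of the two sides at ωB97M-V/def2-TZVP//B3LYP-D3(BJ)/def2-SVP in the gas phase. The blind forecast of 7.0 kcal/mol for the reaction energy in electronic energy between the separate, relaxed molecules of the two sides at ωB97M-V/def2-TZVP//B3LYP-D3(BJ)/def2-SVP in the gas phase proved 11.0 kcal/mol too low.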